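Start from what is drawn, and take nothing more on trust. In `Fc1ccc([N:5]=[N+:8]=[N-:6])cc1` the benzene ring with its fluorine sits on N5, N8 stands in the middle of the three-nitrogen chain with the formal plus charge, and N6 is the terminal nitrogen, with the formal minus charge and no further group on it. In `C[C:4]#[C:1]c1ccoc1` a methyl group sits on C4 and a furan ring on C1, and a triple bond joins C4 to C1. The reaction as drawn is `Fc1ccc([N:5]=[N+:8]=[N-:6])cc1.C[C:4]#[C:1]c1ccoc1>>C[c:4]1[n:5](-c2ccc(F)cc2)[n:8][n:6][c:1]1-c1ccoc1`. As drawn, from left to right, this step is a 1,3-dipolar cycloaddition of an azide to an alkyne. Two bonds form: N5-C4 and N6-C1. So N5, the nitrogen with the benzene ring, meets the carbon with the methyl group, and N6 meets the carbon with the furan ring. The product carries a new five-membered ring, in which the methyl group and the benzene ring stand on neighbouring atoms. N8 gains no new partner in the drawing and stays between N5 and N6. The fluorine and the furan ring keep their places on their rings.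

Distances and energies need a calculation, and its terms come ahead of its numbers. Energies are given in electronic energy at B3LYP-D3(BJ)/def2-SVP in the gas phase and a barrier is counted from the complex of the two partners, unless something else is named. By bond order is meant the Wiberg bond order in the IAO basis, by charge the IAO charge.

A sceptic asks for the atoms at hand. How far apart do N5 and C4 stand, and N6 and C1? At 4% of the stretch of the path in which the bonds change, the electronic energy at B3LYP-D3(BJ)/def2-SVP in the gas phase is 18.4 kcal/mol above the complex of the two partners, with N5-C4 at 2.50 Å (bond order 0.07), N6-C1 at 2.47 Å (0.08).

Where does the transition state lie? The transition state comes at 29% of the stretch of the path in which the bonds change. How high is the barrier there? The calculation puts the climb at a 23.6 kcal/mol barrier at B3LYP-D3(BJ)/def2-SVP in the gas phase, in electronic energy, above the complex of the two partners. Beside it stands a 27.5 kcal/mol barrier at ωB97M-V/def2-TZVP//B3LYP-D3(BJ)/def2-SVP in the gas phase, in electronic energy, above the complex of the two partners.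

Is this transition state early or late? At the transition state the two forming bonds stand, on average, at 22% of their change in bond order; under 40% counts as early and over 60% as late, so it is early; the per cent of the stretch measures something else, the place on the way. The path has a single stage.

What do N5-C4 and N6-C1 look like at the transition state? At 29% of the stretch of the path in which the bonds change, the electronic energy at B3LYP-D3(BJ)/def2-SVP in the gas phase is 23.6 kcal/mol above the complex of the two partners, with N5-C4 at 2.26 Å (bond order 0.24), N6-C1 at 2.15 Å (0.31). The path goes on beyond the point at 29% of that stretch: the energy there is still 84.7 kcal/mol above the minimum at the product end of the path. Over the whole step the calculation finds a -61.1 kcal/mol reaction energy at B3LYP-D3(BJ)/def2-SVP in the gas phase, in electronic energy, between the minima at the two ends of the path.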